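Bonds to make, by label, in `C/[N+:8]([O-:1])=[CH:5]/c1ccc(F)cc1.N#C[C:9]#[C:2]C#N>>C[N:8]1[O:1][C:2](C#N)=[C:9](C#N)[C@@H:5]1c1ccc(F)cc1`: C5-C9 and O1-C2, the two that form. As drawn, from left to right, this step is a 1,3-dipolar cycloaddition of a nitrone to an alkyne.

The nitrone is the left-hand molecule, `C/[N+:8]([O-:1])=[CH:5]/c1ccc(F)cc1`. Its three reacting atoms run O1, N8, C5: O1 carries the formal negative charge, N8 the formal positive charge, and N8 is doubly bonded to C5. N8 also bears a methyl group. C5 bears one hydrogen and a phenyl ring with fluorine para to C5.

The alkyne, `N#C[C:9]#[C:2]C#N`, is a chain of four carbons with a nitrogen at each end. C9 and C2 are joined by the triple bond, and each of them carries one cyano group. As drawn the two alkyne carbons are equivalent, and only the labels tell them apart. O1 goes to C2, and C5 goes to C9.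

Nothing breaks outright. C5-N8 drops to a single bond. C9-C2, triple in the alkyne, is a double bond on the right of the arrow. N8-O1 is drawn single on both sides.

The product, `C[N:8]1[O:1][C:2](C#N)=[C:9](C#N)[C@@H:5]1c1ccc(F)cc1`, is neutral, and what is new in it is a five-membered ring of N8, O1, C2, C9 and C5. C2 now bears O1 beside its cyano group, and C9 now bears C5 beside its own. C5 is now a stereocentre, holding hydrogen, the fluorophenyl ring, N8 and C9, and the product is drawn as one configuration.

Geometries from B3LYP-D3(BJ)/def2-SVP; on them electronic energies in the gas phase, barriers from the separated molecules. At B3LYP-D3(BJ)/def2-SVP this step's barrier is 3.4 kcal/mol, at B3LYP-D3(BJ)/def2-TZVP 7.1 kcal/mol: a move by +3.7 kcal/mol. Of its class 194 steps are computed alike: for them that move has a median of +4.6 kcal/mol, and eight of ten lie between +3.8 kcal/mol and +5.4 kcal/mol: this step lies under the lower end of that span. The barrier at B3LYP-D3(BJ)/def2-SVP with the class's median added came within 0.8 kcal/mol of the barrier at B3LYP-D3(BJ)/def2-TZVP in eight of ten or more of these steps: allow for as much on a next step of the class. On this step itself 3.4 kcal/mol with the median added gives 8.0 kcal/mol, 0.9 kcal/mol from the 7.1 kcal/mol at B3LYP-D3(BJ)/def2-TZVP: outside that allowance.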